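On seeing the structures, the forecaster thought of a ring closure of an open conjugated chain. Let us put the chain on the board: `N/[CH:5]=[CH:4]/[N:3]=[CH2:2]`. An amino group sits on C5, C5 is double-bonded to C4, C4 is joined to N3, and N3 carries the terminal methylene C2 through a double bond. The product is `N[CH:5]1[CH2:2][N:3]=[CH:4]1`, a ring of four atoms. Reading one drawing against the other, C5-C2 forms, C4-C5 drops to a single bond, C4-N3 rises to a double bond, and C2-N3 drops to a single bond. Nothing breaks outright, and the four reacting atoms are the four ring atoms.

What did the forecaster make of the cost? The forecaster reasoned that the price would lie in giving up the conjugation of the chain, in twisting the two ends toward each other, and in the tight angles of the small ring. It reasoned that the amino group might polarise the two ends and ease the climb somewhat, and that the nitrogen in the chain might help the ends to meet. The forecaster judged that the penalty of the small ring should still outweigh these aids, so a costly closure was expected.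

On the look of the saddle point, the forecaster held that the product should lie above the open chain. From that it inferred that the transition state should be late. The forecaster pictured the two end carbons as already rotating and pyramidalising, and it expected the new contact to sit between a van der Waals distance and a finished single bond.

Now we turn to the geometry that the calculation gives. The path has a single stage, and the saddle point carries a single imaginary frequency of 591i cm-1. At that point the calculation gives C5-C2 measuring 2.10 Å at the transition state. For the closed ring it gives C5-C2 measuring 1.58 Å at the product end of the path.

How far have the four bonds moved at the top? A word on the bookkeeping: the charges are IAO charges and the bond orders are of Wiberg's kind, in the IAO basis, at B3LYP-D3(BJ)/def2-SVP. The calculation gives C5-C2 with a bond order of 0.54 at the transition state and C4-C5 with a bond order of 1.22. Around the nitrogen it gives C4-N3 with a bond order of 1.65 and C2-N3 with a bond order of 1.29. For the new bond, C5-C2 stands at 53% of its change in bond order.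

The forecaster spoke of polarised ends, and we can look at the charges on the two carbons. In the open chain the calculation gives C5 with a charge of -0.04 e at the reactant end of the path and C2 with a charge of -0.13 e. At the saddle point it gives C5 with a charge of -0.06 e at the transition state and C2 with a charge of -0.21 e.

That brings us to the energies, and we fix the convention: energies are given in electronic energy at ωB97M-V/def2-TZVP//B3LYP-D3(BJ)/def2-SVP in the gas phase, unless something else is named, and a barrier is counted from the minimum at the reactant end of the path. How high is the climb? According to the calculation, on this one geometry the barrier in electronic energy above the minimum at the reactant end of the path in the gas phase comes to 34.5 kcal/mol at B3LYP-D3(BJ)/def2-SVP, 34.0 kcal/mol at M06-2X/def2-TZVP and 32.4 kcal/mol at ωB97M-V/def2-TZVP. For the closure as a whole the calculation gives a reaction energy of 5.9 kcal/mol in electronic energy between the minima at the two ends of the path at ωB97M-V/def2-TZVP//B3LYP-D3(BJ)/def2-SVP in the gas phase.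

We go through the verdicts one by one. On the height of the climb, the blind forecast of 41.0 kcal/mol for the barrier in electronic energy above the minimum at the reactant end of the path at ωB97M-V/def2-TZVP//B3LYP-D3(BJ)/def2-SVP in the gas phase came out 8.6 kcal/mol too high. On the new carbon-carbon contact, the blind forecast of 2.12 Å for C5-C2 at the transition state came out 0.02 Å too long, which counts as a hit. On the place of the saddle point along the path, the blind forecast that the transition state would be late does not hold: this is a central transition state.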